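`CC(=O)c1ccc(/[N:4]=[CH:9]/[CH:3]=[C:5](/C)[CH3:6])cc1>>CC(=O)c1ccc([NH:4]/[CH:9]=[CH:3]\[C:5](C)=[CH2:6])cc1`

`C/[C:5]([CH3:6])=[CH:3]/[CH:9]=[N:4]/C1CC1>>C[C:5](=[CH2:6])/[CH:3]=[CH:9]\[NH:4]C1CC1`

Read from left to right, both reactions drawn here are of one class: each is a [1,5] sigmatropic shift of hydrogen from a methyl group, cis to the imine carbon and facing the lone pair of nitrogen, to the nitrogen of a 1-azadiene, giving a dienamine.

The single change between the two structures is the group on N4: 4-acetylphenyl in the 4-acetylphenyl member, cyclopropyl in the cyclopropyl member. The first is a six-carbon benzene ring with an acetyl group para to its point of attachment; the second is a three-carbon ring. The rest of the skeleton is identical, so I'll write it out once. Each reactant is an azadiene: N4 is double-bonded to C9, C9 is single-bonded to C3, and C3 is double-bonded to C5. C5 carries two methyl groups, and one of them is C6, the carbon that holds H6.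

Same bond changes in both members. H6-C6 breaks and H6-N4 forms, so H6 travels from carbon to nitrogen along the chain. In the same step, C9-N4 drops to a single bond, C3-C9 rises to a double bond, C5-C3 drops to a single bond, and C6-C5 rises to a double bond.

The changed group sits directly on N4, an atom that gains a bond. Neither ring has a bond that changes as drawn, and neither does the acetyl group.

Each product is a dienamine: N4 carries its original group, the former H6 and C9, and C5 carries a methyl group and the terminal methylene C6. N4 and C5 are drawn cis across C3-C9.

Either member's barrier starts from the reactant at its lowest located minimum; the barriers are given in electronic energy, in the gas phase; at 1.0 kcal/mol or less a gap counts as too close to call; each structure is the one optimised at B3LYP-D3(BJ)/def2-SVP, whatever the level of its energy.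

The 4-acetylphenyl member's barrier stands at 24.7 kcal/mol and the cyclopropyl member's at 28.6 kcal/mol at B3LYP-D3(BJ)/def2-SVP; the gap is 3.9 kcal/mol, and the lower barrier is the 4-acetylphenyl member's.

At ωB97M-V/def2-TZVP, the 4-acetylphenyl member has a barrier of 28.8 kcal/mol and the cyclopropyl member one of 32.4 kcal/mol, a gap of 3.6 kcal/mol with the 4-acetylphenyl member as the lower.

The 4-acetylphenyl member's barrier moves by +4.1 kcal/mol from B3LYP-D3(BJ)/def2-SVP to ωB97M-V/def2-TZVP, the cyclopropyl member's by +3.8 kcal/mol; with its sign, as the cyclopropyl member's barrier less the 4-acetylphenyl member's, the gap reads +3.9 kcal/mol and then +3.6 kcal/mol: a move of 0.3 kcal/mol.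

For the 59 pairs counted in this class, which 47 reactions make up, barriers move by 3.9 kcal/mol in the median, gaps by 0.3 kcal/mol, each taken without its sign; in eight of ten pairs the gap moves by 0.8 kcal/mol at most; among the 44 pairs with a called gap at B3LYP-D3(BJ)/def2-SVP the order is the same at ωB97M-V/def2-TZVP for 39, the other way round for none and too close to call for 5; the count takes in this pair too.

With a further pair of the class in view, the gap at B3LYP-D3(BJ)/def2-SVP carries over to ωB97M-V/def2-TZVP as it is, within 0.8 kcal/mol in eight cases of ten; the barriers themselves move at least twice as far: 3.9 kcal/mol in the median against 0.3 kcal/mol; how true either level is lies outside these numbers.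

This pair's own move of the gap, 0.3 kcal/mol, lies within the 0.8 kcal/mol that covers eight cases of ten; and the order stands: the lower barrier is the 4-acetylphenyl member's at B3LYP-D3(BJ)/def2-SVP and at ωB97M-V/def2-TZVP.

How often such an estimate holds was counted on some computed cases of the class; for further cases it may hold less often.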